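Which bonds have to be made and broken, and between which labelled atoms, in `C[N+:5](C)(C)[N-:2][C:7](=[O:3])[c:9]1cccc([N+](=O)[O-])c1>>C[N:5](C)C.O=[N+]([O-])c1ccc[c:9]([N:2]=[C:7]=[O:3])c1`? C9-N2 forms; C9-C7 and N2-N5 break.

The step drawn here, read from left to right, is a Curtius-type rearrangement of an N-acyl aminimide, the carbon group passing from the acyl carbon to nitrogen as the tertiary amine leaves.

What is the molecule on the left? It is one species, neutral overall, that carries two opposite formal charges on neighbouring atoms. N5 holds the positive charge and three methyl groups. N2, joined to N5, holds the negative charge and bears no hydrogen; its other partner is C7. C7 is a carbonyl carbon, doubly bonded to O3 and singly bonded to N2 and to the ring carbon C9. The ring is a benzene ring with a nitro group meta to C9.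

What stands on the right? The one molecule has become two separate, neutral molecules. One is trimethylamine, `C[N:5](C)C`, in which N5 holds its three methyl groups and is uncharged. The other is the aryl isocyanate `[O:3]=[C:7]=[N:2][c:9]1cccc([N+](=O)[O-])c1`, which holds the ring, its nitro group and the atoms N2, C7 and O3 in one open chain.

How do the reacting atoms look in that isocyanate? C9 is bonded to N2, which is uncharged and stands between the ring and C7. C7-N2 rises to a double bond. C7 has two neighbours here, N2 and O3, each joined to it by a double bond.

The geometries come from B3LYP-D3(BJ)/def2-SVP and stay the same at both levels; all energies are electronic energies in the gas phase; by reaction energy is meant the difference between the separate, relaxed molecules of the two sides. The reaction energy of this step is -22.9 kcal/mol at B3LYP/def2-SVP, -15.2 kcal/mol at B3LYP-D3(BJ)/def2-SVP, a shift of +7.7 kcal/mol. Among the 33 steps counted for this class, the same change of level shifts the reaction energy by +7.6 kcal/mol in the median, by +7.3 kcal/mol to +8.0 kcal/mol in eight of ten; this step, one of those counted, lies inside that span. As to a further step of the class, add 7.6 kcal/mol to its reaction energy at B3LYP/def2-SVP to estimate the one at B3LYP-D3(BJ)/def2-SVP, with a margin of 0.4 kcal/mol, that span's farthest reach from its median; the margin tells how well the one level can stand in for the other in this class, not how accurate either is. For this step the rule yields -22.9 kcal/mol plus 7.6 kcal/mol, that is -15.3 kcal/mol; the value computed at B3LYP-D3(BJ)/def2-SVP is -15.2 kcal/mol; the two values lie 0.1 kcal/mol apart, inside the margin; without the median shift the two values lie 7.7 kcal/mol apart.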